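In `C[C:7](=[CH2:8])[C:1](F)=[CH2:9].Fc1cccc(C[CH:4]=[O:2])c1>>C[C:7]1=[C:1](F)[CH2:9][C@H:4](Cc2cccc(F)c2)[O:2][CH2:8]1`, C7 carries a methyl group and C1 carries a fluorine, and each of these two atoms is joined to a methylene end, C8 and C9 respectively. In the other partner, C4 is the aldehyde carbon, double-bonded to O2; it bears a hydrogen and a methylene group that leads to a fluorinated benzene ring. Two bonds form, C9-C4 and C8-O2, and they close a six-membered ring in the product. C4-O2 drops to a single bond, as do C9-C1 and C7-C8, while C1-C7 rises to a double bond. The step drawn here, read from left to right, is a hetero-Diels-Alder reaction of a diene with a heterodienophile.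

At the saddle point the reacting atoms form a ring of six atoms, and the transition state is endo. The saddle point and the minima on both sides were optimised at B3LYP-D3(BJ)/def2-SVP; ωB97M-V/def2-TZVP and ωB97X-D/def2-TZVP enter as single points on those geometries. The discussion concerns this one saddle point and passes no judgement on which level is right. Two questions are open. How far does the barrier differ from level to level, and how high is it at each? What, then, is the reaction energy at each level?

The shifts come first, each taken against the level of the geometry. Unless something else is named, an energy here is an electronic energy at B3LYP-D3(BJ)/def2-SVP in the gas phase and a barrier is counted from the separated molecules. For the first of the single-point levels, set against B3LYP-D3(BJ)/def2-SVP, ωB97M-V/def2-TZVP//B3LYP-D3(BJ)/def2-SVP raises the barrier, counted from the separated molecules, by 7.8 kcal/mol; both barriers are in electronic energy in the gas phase. For the second, set against B3LYP-D3(BJ)/def2-SVP, ωB97X-D/def2-TZVP//B3LYP-D3(BJ)/def2-SVP raises the barrier, counted from the separated molecules, by 8.5 kcal/mol; both barriers are in electronic energy in the gas phase.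

Those are differences, and the barriers themselves are the next matter. Stated as absolute values, the barrier in electronic energy above the separated molecules in the gas phase, always with the saddle point and the minima on both sides as optimised at B3LYP-D3(BJ)/def2-SVP, comes to 15.0 kcal/mol at B3LYP-D3(BJ)/def2-SVP, 22.8 kcal/mol at ωB97M-V/def2-TZVP and 23.5 kcal/mol at ωB97X-D/def2-TZVP.

The reaction energy of the same step remains. For the step as drawn, the calculation arrives at a -29.5 kcal/mol reaction energy at B3LYP-D3(BJ)/def2-SVP in the gas phase, in electronic energy, between the separate, relaxed molecules of the two sides. Alongside it stands a -29.1 kcal/mol reaction energy at ωB97M-V/def2-TZVP//B3LYP-D3(BJ)/def2-SVP in the gas phase, in electronic energy, between the separate, relaxed molecules of the two sides. The third value is a -28.0 kcal/mol reaction energy at ωB97X-D/def2-TZVP//B3LYP-D3(BJ)/def2-SVP in the gas phase, in electronic energy, between the separate, relaxed molecules of the two sides.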